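Which groups sit on or next to the reacting atoms? The drawing answers that: `C=C[N:1]=[N+:3]=[N-:5].COC(=O)OC[C:4]#[CH:2]>>C=C[n:1]1[n:3][n:5][cH:2][c:4]1COC(=O)OC`.

The step drawn here, read from left to right, is a 1,3-dipolar cycloaddition of an azide to an alkyne.

What are the two molecules on the left? The first, `C=C[N:1]=[N+:3]=[N-:5]`, is vinyl azide, a chain of three nitrogens, N1, N3 and N5, with a positive formal charge on N3 and a negative one on N5. The vinyl group sits on N1, and N5 is the bare end of the chain. The second, `[CH:2]#[C:4]COC(=O)OC`, is a terminal alkyne with a triple bond between C4 and C2. C2 carries a hydrogen. C4 carries a methylene group, and the oxygen on that methylene group leads on to a methyl carbonate.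

What stands on the right? There is one molecule, `C=C[n:1]1[n:3][n:5][cH:2][c:4]1COC(=O)OC`, a triazole. Its five-membered ring is made up of N1, N3, N5, C2 and C4.

Which bonds are new, and which are gone? Two bonds form. N1-C4 is a new bond between the two substituted ends, the nitrogen with the vinyl group and the carbon with the carbonate side chain. N5-C2 is a new bond between the two ends that have no such group. The drawing marks no bond that breaks. C4-C2 drops to a double bond in the ring as drawn. The formal charges on N3 and N5 are absent from the drawn product.

The class is one in which two molecules become one; both reaction energies are differences between the separate, relaxed molecules of the two sides, product side less reactant side; everything here is at B3LYP-D3(BJ)/def2-SVP in the gas phase, the geometries and harmonic frequencies too.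

A correction of +5.3 kcal/mol leads from this step's reaction energy of -74.8 kcal/mol in electronic energy to -69.5 kcal/mol with zero-point energy.

Every vibration keeps some energy even at absolute zero, its zero-point energy; one molecule made from two has more vibrations than the two had together.

Class aside, over 22,029 computed steps in which two molecules become one, none larger than 28 non-hydrogen atoms, the middle one of the corrections is +4.5 kcal/mol; four in five stay between +3.4 kcal/mol and +5.6 kcal/mol; for a similar step of a class not counted here: add 4.5 kcal/mol to its electronic reaction energy; margin 1.1 kcal/mol. That count is mostly of cycloadditions, though, and a whole class of any kind can lie outside its margin.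

Set apart as this class, 427 counted steps show a median correction of +4.9 kcal/mol, with +4.3 kcal/mol to +5.3 kcal/mol for four in five; this step lies at the upper end of that range.

To estimate the reaction energy with zero-point energy of a further step of this class, add 4.9 kcal/mol to its electronic reaction energy and allow 0.6 kcal/mol (how far that range reaches from its median); the two margins come from how far the corrections scatter; the error of the level itself is in neither.

For this step the count of molecules alone leads to -70.3 kcal/mol, the calculation to -69.5 kcal/mol: a gap of 0.8 kcal/mol, inside the count's margin of 1.1 kcal/mol.

The class's rule yields -74.8 kcal/mol plus 4.9 kcal/mol, that is -69.9 kcal/mol, and leaves 0.4 kcal/mol to the computed -69.5 kcal/mol: inside the class's margin of 0.6 kcal/mol; here the class's rule comes nearer.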